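`Fc1ccccc1/[N:2]=[CH:6]/[O:4][c:1]1ccccc1>>Fc1ccccc1[N:2]([CH:6]=[O:4])[c:1]1ccccc1`

`c1cc[c:1]([O:4]/[CH:6]=[N:2]/C2CC2)cc1>>c1cc[c:1]([N:2](C2CC2)[CH:6]=[O:4])cc1`

Read from left to right, both reactions drawn here are of one class: each is a Chapman rearrangement.

The single change between the two structures is the group on N2: a 2-fluorophenyl ring in the 2-fluorophenyl member, a cyclopropyl ring in the cyclopropyl member. Everything else in the two starting molecules is the same. Each has one carbon, C6, that carries a hydrogen, a double bond to N2 and a single bond to O4. O4 is in turn joined to C1, a carbon of a phenyl ring with no substituent. The reacting atoms thus form a chain, C1, O4, C6, N2, and the varied group hangs on the N2 end of it.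

In both reactions C1-N2 forms and C1-O4 breaks, so the phenyl ring changes its partner from oxygen to nitrogen. In the same step O4-C6 rises to a double bond and C6-N2 drops to a single bond.

The varied group sits directly on N2, an atom that gains a bond, and none of its own bonds changes. In the 2-fluorophenyl member a ring carbon is bonded to N2, and the fluorine stands on the ring carbon next to that one. The cyclopropyl group is a three-membered carbon ring. In the cyclopropyl member one carbon of that ring is bonded to N2.

Each product is a formamide: N2 carries the phenyl ring through C1, the varied group and C6, and C6 carries the hydrogen and a double bond to O4.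

No lower barrier is named where the two lie within 1.0 kcal/mol; both members' barriers are counted from the reactant at its lowest located minimum; both levels use one set of geometries, optimised at B3LYP-D3(BJ)/def2-SVP; every barrier below is an electronic energy in the gas phase.

The 2-fluorophenyl member's barrier stands at 43.1 kcal/mol and the cyclopropyl member's at 46.5 kcal/mol at B3LYP-D3(BJ)/def2-SVP; between the two lies a gap of 3.4 kcal/mol, the 2-fluorophenyl member being the lower.

At B3LYP-D3(BJ)/def2-TZVP the barrier is 42.1 kcal/mol for the 2-fluorophenyl member and 44.6 kcal/mol for the cyclopropyl member: the two lie 2.5 kcal/mol apart, and the 2-fluorophenyl member has the lower barrier.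

Between B3LYP-D3(BJ)/def2-SVP and B3LYP-D3(BJ)/def2-TZVP the two barriers move by -1.0 kcal/mol (the 2-fluorophenyl member) and -1.9 kcal/mol (the cyclopropyl member); the gap between the two, counted as the cyclopropyl member's barrier less the 2-fluorophenyl member's, changes from +3.4 kcal/mol to +2.5 kcal/mol, by 0.9 kcal/mol.

Among 178 counted pairs that 132 reactions of the class form, the median size of a barrier's move is 0.6 kcal/mol, that of a gap's move 0.3 kcal/mol; 0.7 kcal/mol or less is the move of eight gaps in ten; among the 99 pairs with a called gap at B3LYP-D3(BJ)/def2-SVP the order is the same at B3LYP-D3(BJ)/def2-TZVP for 83, the other way round for none and too close to call for 16; the count takes in this pair too.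

When a further pair of the class is taken up, carry the gap over from B3LYP-D3(BJ)/def2-SVP to B3LYP-D3(BJ)/def2-TZVP unchanged and allow 0.7 kcal/mol, which covers eight cases of ten; a single barrier is another matter: its median move, 0.6 kcal/mol, is at least twice the gap's, 0.3 kcal/mol; these numbers are on the change of level alone, not on how true either level is.

The gap of this pair moves by 0.9 kcal/mol, which lies beyond the 0.7 kcal/mol that covers eight cases of ten; the order of the two holds, with the 2-fluorophenyl member the lower at B3LYP-D3(BJ)/def2-SVP as at B3LYP-D3(BJ)/def2-TZVP.

How often such an estimate holds was counted on some computed cases of the class; for further cases it may hold less often.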